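Notes to self, both sides as drawn: `CC/[N:7]=[C:9](\C)[CH-:2][N+:5]#[C:3]C>>CC[n:7]1[c:3](C)[n:5][cH:2][c:9]1C`.

As drawn, from left to right, this step is a ring closure of a C-imidoyl nitrile ylide to an imidazole.

In the open-chain reactant, C3 carries a methyl group and N7 carries an ethyl group. C3 is the carbon end of the triple bond to N5, and N7 is the nitrogen end of the double bond to C9, which has a methyl group of its own. The formal charges sit on neighbouring atoms: plus on N5, minus on C2, and C2 has one hydrogen. C3 and N7 are the two ends of a five-atom chain running through N5, C2 and C9. The product is a neutral five-membered ring, with an ethyl group on one ring nitrogen and methyl groups on two ring carbons. The one new bond on the product side is C3-N7, which closes the ring, and no bond breaks. Written with localized bonds, C3-N5 drops to a double bond. C9-N7 drops to a single bond. C2-C9 rises to a double bond.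

Each reaction energy is the difference between the reactant and the product, each at its lowest located minimum: what the product side has, less what the reactant side has; the class is one in which one molecule becomes another; geometries, harmonic frequencies and energies are all computed at B3LYP-D3(BJ)/def2-SVP in the gas phase.

This step has an electronic reaction energy of -62.0 kcal/mol; with zero-point energy it stands at -58.6 kcal/mol: a correction of +3.4 kcal/mol.

With the count of molecules unchanged no vibration is won from free motion or lost to it; each vibration holds zero-point energy even at absolute zero, and the correction comes from how stiff the vibrations are on either side.

Over all 14,077 computed steps in which one molecule becomes another, whatever their class, none larger than 26 non-hydrogen atoms, the correction has a median of 0.0 kcal/mol, and four in five lie between -0.9 kcal/mol and +1.8 kcal/mol; so a step of no known class is estimated by its electronic reaction energy unchanged, with 1.8 kcal/mol as the margin.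

The 43 steps counted for this class have their median correction at +3.0 kcal/mol, and four in five of the corrections lie between +2.7 kcal/mol and +3.3 kcal/mol; this step lies over that range.

The reaction energy with zero-point energy of a further step of this class is estimated by its electronic reaction energy plus 3.0 kcal/mol, the margin being 0.3 kcal/mol, that range's farthest reach from its median; a margin here is on the correction alone, not on the reaction energy's own accuracy.

On this step the coarser rule adds nothing: -62.0 kcal/mol against -58.6 kcal/mol computed, 3.4 kcal/mol apart, outside the coarser rule's margin of 1.8 kcal/mol.

By the class's median, -62.0 kcal/mol plus 3.0 kcal/mol, the estimate for this step is -59.0 kcal/mol: a gap of 0.4 kcal/mol to the computed -58.6 kcal/mol, outside the class's margin of 0.3 kcal/mol; of the two the class's rule lands nearer.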